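The diene `FC(F)(F)/[CH:3]=[CH:1]/[CH:6]=[CH2:8]` carries a trifluoromethyl group on its terminal carbon C3, and its other terminus, C8, is an unsubstituted methylene end. Its partner `COC(=O)C[CH:9]=[O:7]` is an aldehyde: C9 bears one hydrogen and a methylene linked to the ester group, and O7 is the carbonyl oxygen.

Two pairings of these ends are possible. The meta pairing is drawn as `FC(F)(F)/[CH:3]=[CH:1]/[CH:6]=[CH2:8].COC(=O)C[CH:9]=[O:7]>>COC(=O)C[C@@H:9]1[CH2:8][CH:6]=[CH:1][C@H:3](C(F)(F)F)[O:7]1`, in which C8-C9 and C3-O7 form. The ortho pairing is drawn as `FC(F)(F)/[CH:3]=[CH:1]/[CH:6]=[CH2:8].COC(=O)C[CH:9]=[O:7]>>COC(=O)C[C@@H:9]1[C@H:3](C(F)(F)F)[CH:1]=[CH:6][CH2:8][O:7]1`, in which C3-C9 and C8-O7 form. Each product is a ring of six atoms holding O7. Within one pairing the bonds are the same, and the paths go by the names endo and exo. The endo meta path leads to `COC(=O)C[C@@H:9]1[CH2:8][CH:6]=[CH:1][C@H:3](C(F)(F)F)[O:7]1` and the exo meta path to `COC(=O)C[C@@H:9]1[CH2:8][CH:6]=[CH:1][C@@H:3](C(F)(F)F)[O:7]1`. The endo ortho path leads to `COC(=O)C[C@H:9]1[O:7][CH2:8][CH:6]=[CH:1][C@H:3]1C(F)(F)F` and the exo ortho path to `COC(=O)C[C@@H:9]1[O:7][CH2:8][CH:6]=[CH:1][C@H:3]1C(F)(F)F`. On every path C9-O7 drops to a single bond. C6-C1 rises to a double bond, and C8-C6 and C1-C3 each drop to a single bond.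

The forecaster reasoned that the electrophilic carbon C9 would seek the unsubstituted terminus C8 and that O7 would close onto C3. The forecaster expected that the ortho paths would lie above the meta paths, since they would force the carbon with the ester-bearing chain onto the trifluoromethyl-bearing carbon. The forecaster argued that the saturated chain on C9 would bring the endo paths no orbital gain and that exo should lie slightly below endo in each pairing. The forecaster expected that the exo meta path would have the lowest barrier, that the endo meta path would stay below both ortho paths and that the endo ortho path would have the highest.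

For the energies, unless something else is named, an energy here is an electronic energy at ωB97M-V/def2-TZVP on geometries from B3LYP-D3(BJ)/def2-SVP in the gas phase and a barrier is counted from the separated molecules. The blind forecast that the barriers would rise in the order the exo meta path, the endo meta path, the exo ortho path and the endo ortho path does not hold: in rising order of the barrier in electronic energy above the separated molecules at ωB97M-V/def2-TZVP//B3LYP-D3(BJ)/def2-SVP in the gas phase: the exo ortho path, 23.5 kcal/mol, and the endo ortho path, 23.6 kcal/mol, about the same; the exo meta path, 24.7 kcal/mol, and the endo meta path, 25.6 kcal/mol, about the same.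

Turning to the saddle points, bond orders are Wiberg bond orders in the IAO basis, at B3LYP-D3(BJ)/def2-SVP. At each transition state the reacting atoms form a ring of six atoms, and the transition state is central in all four paths.

The endo meta path shows 1.99 Å for C8-C9 and 2.05 Å for C3-O7 at the transition state of the endo meta path. C8-C9 has made 51% of its change in bond order, and C3-O7 has made 34% of its change in bond order. Put as a comparison, at the transition state of the endo meta path, C3-O7 is less advanced than C8-C9.

The endo ortho path has 2.10 Å for C3-C9 and 1.95 Å for C8-O7 at the transition state of the endo ortho path. C3-C9 has made 45% of its change in bond order, and C8-O7 has made 43% of its change in bond order.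

The exo meta path comes to 2.05 Å for C8-C9 and 2.02 Å for C3-O7 at the transition state of the exo meta path. C8-C9 has made 48% of its change in bond order, and C3-O7 has made 36% of its change in bond order.

The exo ortho path shows 2.13 Å for C3-C9 and 1.98 Å for C8-O7 at the transition state of the exo ortho path. C3-C9 has made 44% of its change in bond order, and C8-O7 has made 39% of its change in bond order.

Across the four paths the calculation has a range of 2.1 kcal/mol between the lowest and the highest value of the barrier in electronic energy above the separated molecules at ωB97M-V/def2-TZVP//B3LYP-D3(BJ)/def2-SVP in the gas phase in the series. For the two exo paths, the barrier in electronic energy above the separated molecules at ωB97M-V/def2-TZVP//B3LYP-D3(BJ)/def2-SVP in the gas phase of the exo ortho path lies 1.2 kcal/mol below that of the exo meta path. For the two ortho paths, the barrier in electronic energy above the separated molecules at ωB97M-V/def2-TZVP//B3LYP-D3(BJ)/def2-SVP in the gas phase of the endo ortho path and that of the exo ortho path lie 0.1 kcal/mol apart, which counts as about the same. The exo ortho path and the endo ortho path lie too close to name a winner.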